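A: How high is the barrier for this step?

B: Both geometries and energies are those of a neural network potential, OrbMol v2. Turn to the drawing first. Here is a zwitterionic palladium boronate passing to a neutral palladium complex that holds boric acid: `[Pd+:1](<-[OH:4][B-:2](O)(O)[c:5]1ccc(cc1)F)(<-[P:6](C1CCCCC1)(C1CCCCC1)C1CCCCC1)[c:3]1ncn(c1[N+](=O)[O-])CC(=O)NCc1cnccc1>>[Pd:1](<-[P:6](C1CCCCC1)(C1CCCCC1)C1CCCCC1)([c:3]1ncn(CC(=O)NCc2cccnc2)c1[N+]([O-])=O)(<-[OH:4][B:2](O)O)[c:5]1ccc(F)cc1` The step is a transmetalation from boron to palladium.

A: What sits on the metal?

B: Pd1 carries tricyclohexylphosphine through P6. C3 belongs to a nitroimidazole ring, whose ring nitrogen carries an amide chain ending in a pyridine ring. Hydroxyl O4 links Pd1 to B2, and B2 also carries further hydroxyl groups and a fluorophenyl ring. At the start C5 is bound to B2 and already reaches the fourth site on Pd1. Pd1-C5 forms and C5-B2 breaks.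

A: The forecaster, who saw only the drawing, read a strongly electrophilic cationic palladium facing an anionic boronate whose ipso carbon C5 was rich in electrons. The bridge through O4 held boron near, and the forecaster took the step as an intramolecular electrophilic attack of palladium on that carbon, with little reorganisation needed. Boron was pictured relaxing to neutral boric acid that stayed attached through O4, and the fluorine was set aside as a minor influence. Internal neutralisation of charge counted in the step's favour in the gas phase. Against it the forecaster weighed O4 sitting opposite the strong donor C3, and the price of giving up the aryl bond to boron. The saddle was pictured as early to midway, with palladium almost bonded and boron still attached, and the forecaster settled on a modest barrier.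

B: Now the calculation. The scale is gas-phase electronic energy, from the first minimum, except where stated. It found a saddle point 12.2 kcal/mol above the start in electronic energy and a barrier of 11.4 kcal/mol in free energy at 298 K, low modes after Grimme. One initial conformer stands behind the barrier.

A: How did the forecast of the height fare?

B: The guess of 9.0 kcal/mol for the barrier in electronic energy turned out 3.2 kcal/mol too low.

A: What does the top look like?

B: At the top the four atoms on Pd1 pair off, C5 across from P6 and O4 across from C3. At the top Pd1-C5 is 2.16 Å; it is 2.33 Å at the outset and 2.04 Å at the finish. For the forming bond at the transition state the forecast stood at 2.20 Å, 0.04 Å too long. At the outset C5-B2 is 1.65 Å, at the top 2.02 Å. On the breaking bond at the transition state the forecaster offered 1.85 Å, which is 0.17 Å too short. Pd1-O4 moves from 2.10 Å at the outset to 2.13 Å at the top. At the top Pd1-C3 reads 1.96 Å; it is 1.96 Å at the outset and 1.95 Å at the finish. Pd1-P6 measures 2.31 Å at the top, against 2.26 Å at the outset and 2.37 Å at the finish. At the top the angle C3-Pd1-O4 comes to 170°; it is 174° at the outset and 171° at the finish.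

A: How do the two ends compare?

B: End minus start comes to -0.6 kcal/mol in electronic energy, and the two count as level. In free energy at 298 K, the end minus the start is -1.4 kcal/mol.

A: What reference stands behind these energies?

B: The potential was trained to match ωB97M-V with def2-TZVPD.

A: And the rest of the cycle?

B: Only this step of the cycle was computed.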